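I start with what is drawn. One partner is `[CH:8]#[N+:4][CH2-:2]`. Its C8 carries one hydrogen and sits on N4, which bears the positive charge. Its C2 is a methylene end on the other side of N4, and it bears the negative charge. The other partner is `c1coc(C[C:1]#[CH:6])n1`. Its C6 is the bare end of the triple bond. Its C1 carries a methylene group, and that group ties it to an oxazole ring. The product is `c1coc(C[C:1]2=[CH:6][CH:8]=[N:4][CH2:2]2)n1`. So C8-C6 forms and C2-C1 forms. The drawn product holds a five-membered ring with one nitrogen in it.

The step drawn here, read from left to right, is a 1,3-dipolar cycloaddition of a nitrile ylide to an alkyne.

How high is the climb? The forecaster pictured the nitrile ylide as one of the most reactive dipoles. It expected a small gap between the filled orbital of the ylide and the empty orbital of the alkyne. That gap should leave only a slight distortion penalty. The forecaster judged the oxazolylmethyl group nearly neutral. It expected that group to add only a small cost at C1.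

And the far end of the path? The forecaster reasoned that the ylide would trade weak bonding for strong new bonds. It expected a negative reaction energy from that trade.

Now I need a number. What follows is electronic energy at ωB97M-V/def2-TZVP on geometries from B3LYP-D3(BJ)/def2-SVP in the gas phase, with each barrier counted from the complex of the two partners, wherever nothing else is named. I take the bare climb first, and the calculation gives a barrier of 13.1 kcal/mol in electronic energy above the complex of the two partners at ωB97M-V/def2-TZVP//B3LYP-D3(BJ)/def2-SVP in the gas phase. The blind forecast of 7.0 kcal/mol for the barrier in electronic energy above the complex of the two partners at ωB97M-V/def2-TZVP//B3LYP-D3(BJ)/def2-SVP in the gas phase came out 6.1 kcal/mol too low.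

That is one number for this saddle point, and I go on to the next kind of energy. I write down a barrier of 13.5 kcal/mol in electronic energy with zero-point energy above the complex of the two partners at ωB97M-V/def2-TZVP//B3LYP-D3(BJ)/def2-SVP in the gas phase. The matching shift is simple to state: at B3LYP-D3(BJ)/def2-SVP in the gas phase, electronic energy with zero-point energy in place of electronic energy moves the barrier, counted from the complex of the two partners, by 0.4 kcal/mol: the two values count as about the same. Then comes a barrier of 12.6 kcal/mol in enthalpy above the complex of the two partners at ωB97M-V/def2-TZVP//B3LYP-D3(BJ)/def2-SVP in the gas phase. Next I reach a barrier of 15.3 kcal/mol in free energy (harmonic, 1 atm) above the complex of the two partners at ωB97M-V/def2-TZVP//B3LYP-D3(BJ)/def2-SVP in the gas phase. At B3LYP-D3(BJ)/def2-SVP in the gas phase, free energy (harmonic, 1 atm) in place of electronic energy raises the barrier, counted from the complex of the two partners, by 2.2 kcal/mol. I change the treatment of the low modes and get a barrier of 14.8 kcal/mol in free energy (low modes after Grimme, 1 atm) above the complex of the two partners at ωB97M-V/def2-TZVP//B3LYP-D3(BJ)/def2-SVP in the gas phase.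

One more choice remains. For dissolved species, the standard state of a free energy is the fixed concentration at which each species is counted. I switch it and note a barrier of 15.3 kcal/mol in free energy (harmonic, 1 M) above the complex of the two partners at ωB97M-V/def2-TZVP//B3LYP-D3(BJ)/def2-SVP in the gas phase. With the low modes treated the other way, I note a barrier of 14.8 kcal/mol in free energy (low modes after Grimme, 1 M) above the complex of the two partners at ωB97M-V/def2-TZVP//B3LYP-D3(BJ)/def2-SVP in the gas phase.

Now I keep the geometries and change the method. The barrier in electronic energy above the complex of the two partners in the gas phase, always with the saddle point and the minima on both sides as optimised at B3LYP-D3(BJ)/def2-SVP, comes to 12.0 kcal/mol at B3LYP-D3(BJ)/def2-SVP, 12.4 kcal/mol at M06-2X/6-31G(d), 13.2 kcal/mol at M06-2X/def2-TZVP, 10.8 kcal/mol at PBE0-D3(BJ)/def2-TZVP and 13.1 kcal/mol at ωB97M-V/def2-TZVP. I take the changes one at a time. To begin with, in electronic energy in the gas phase, the change from B3LYP-D3(BJ)/def2-SVP to M06-2X/6-31G(d)//B3LYP-D3(BJ)/def2-SVP moves the barrier, counted from the complex of the two partners, by 0.4 kcal/mol: the two values count as about the same. Next, in electronic energy in the gas phase, the change from B3LYP-D3(BJ)/def2-SVP to M06-2X/def2-TZVP//B3LYP-D3(BJ)/def2-SVP raises the barrier, counted from the complex of the two partners, by 1.2 kcal/mol. And for the third change, in electronic energy in the gas phase, the change from B3LYP-D3(BJ)/def2-SVP to PBE0-D3(BJ)/def2-TZVP//B3LYP-D3(BJ)/def2-SVP lowers the barrier, counted from the complex of the two partners, by 1.2 kcal/mol.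

The solvent comes last. With the first model, at B3LYP-D3(BJ)/def2-SVP, in electronic energy, a conductor-like polarizable continuum model of toluene in place of the gas phase moves the barrier, counted from the complex of the two partners, by 0.5 kcal/mol: the two values count as about the same. With the second, at B3LYP-D3(BJ)/def2-SVP, in electronic energy, the SMD (solvation model based on density) continuum model of toluene in place of the gas phase moves the barrier, counted from the complex of the two partners, by 0.6 kcal/mol: the two values count as about the same.

Where does the step lead? I land on a reaction energy that comes to -88.0 kcal/mol in electronic energy between the minima at the two ends of the path at B3LYP-D3(BJ)/def2-SVP in the gas phase. I also land on a reaction energy that comes to -91.9 kcal/mol in electronic energy between the minima at the two ends of the path at ωB97M-V/def2-TZVP//B3LYP-D3(BJ)/def2-SVP in the gas phase. The blind forecast of -68.0 kcal/mol for the reaction energy in electronic energy between the minima at the two ends of the path at ωB97M-V/def2-TZVP//B3LYP-D3(BJ)/def2-SVP in the gas phase came out 23.9 kcal/mol too high.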